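For this step, `[CH3:8][OH:1].CC(C)O[C@@H](C)[CH:9]=[O:3]>>[CH2:8]=[O:1].CC(C)O[C@@H](C)[CH2:9][OH:3]`, how far does the barrier move between two kinds of calculation on one set of geometries, and what do I allow for on a next step of its kind?

Two bonds have to be made, H8-C9 and H1-O3, and two have to be broken, H8-C8 and O1-H1. Alongside these, C8-O1 rises to a double bond and C9-O3 drops to a single bond. The step drawn here, read from left to right, is an uncatalysed transfer of two hydrogens from an alcohol to a carbonyl group.

Take the two molecules in turn. The alcohol is methanol, `[CH3:8][OH:1]`. Its carbon, C8, bears three hydrogens, and H8 is one of them. Its oxygen, O1, bears H1, the one hydrogen on that oxygen.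

The carbonyl partner is an aldehyde, `CC(C)O[C@@H](C)[CH:9]=[O:3]`. Its carbonyl carbon, C9, bears one hydrogen and is double-bonded to O3. On its other side, C9 is joined to a stereocentre, a carbon that carries a methyl group, a hydrogen and an ether oxygen with an isopropyl group on it. None of the bonds in that side chain changes in this step.

The two hydrogens that travel start on neighbouring atoms of methanol and end on the two atoms of the carbonyl group: H8 goes from C8 to C9, and H1 goes from O1 to O3.

What is new in the products is this: methanol has become formaldehyde, `[CH2:8]=[O:1]`, with C8 bearing two hydrogens and O1 bearing none, and the aldehyde has become a primary alcohol, `CC(C)O[C@@H](C)[CH2:9][OH:3]`, with C9 bearing two hydrogens, the former H8 among them, and O3 bearing the former H1.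

Counted from the separated molecules: electronic energies, gas phase, geometries from B3LYP-D3(BJ)/def2-SVP throughout. Between B3LYP/def2-SVP and B3LYP-D3(BJ)/def2-SVP this step's barrier moves by -4.3 kcal/mol: from 23.9 kcal/mol to 19.6 kcal/mol. Of its class 92 steps are computed alike: for them that move has a median of -5.1 kcal/mol, and eight of ten lie between -6.5 kcal/mol and -4.1 kcal/mol: this step lies inside that span. In eight of ten or more of these steps the class's median, added to the barrier at B3LYP/def2-SVP, gave the barrier at B3LYP-D3(BJ)/def2-SVP to within 1.4 kcal/mol: on a next step of the class computed alike allow for that much. For this step the sum is 18.8 kcal/mol and the barrier at B3LYP-D3(BJ)/def2-SVP 19.6 kcal/mol: 0.8 kcal/mol apart, within the allowance; taken as it is, the barrier at B3LYP/def2-SVP misses that at B3LYP-D3(BJ)/def2-SVP by 4.3 kcal/mol; this step is one of the 92 steps counted. On the same geometries the more reliable ωB97M-V/def2-TZVP gives this step a barrier of 28.9 kcal/mol.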